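Start with what is on the page. On one side stands `CC(C)/[C:3](C)=[S+:4]/[O-:9]`: C3 carries a methyl group and an isopropyl group and is double-bonded to S4, and S4 carries O9. As drawn, S4 has a formal positive charge and O9 a formal negative charge. On the other side stands `FC(F)(F)[C:8]#[CH:5]`: a triple bond between C8 and C5, with the trifluoromethyl group on C8 and a bare hydrogen on C5.

Any chemist drawing this would close a ring. C3 and O9 each take one alkyne carbon, S4 stays between them, and the product is a ring of five atoms. The two alkyne carbons end up joined by a double bond in that ring. The alkyne can go on either way round, and that is the fork. On the substituted carbon at oxygen path, `CC(C)/[C:3](C)=[S+:4]/[O-:9].FC(F)(F)[C:8]#[CH:5]>>CC(C)[C@@:3]1(C)[S:4][O:9][C:8](C(F)(F)F)=[CH:5]1`, C3-C5 forms and O9-C8 forms, and the trifluoromethyl group lands beside oxygen in `CC(C)[C@]1(C)C=C(C(F)(F)F)OS1`. On the substituted carbon at carbon path, `CC(C)/[C:3](C)=[S+:4]/[O-:9].FC(F)(F)[C:8]#[CH:5]>>CC(C)[C@:3]1(C)[S:4][O:9][CH:5]=[C:8]1C(F)(F)F`, the new bonds are C3-C8 and O9-C5, and the group lands on the ring carbon beside C3 in `CC(C)[C@:3]1(C)[S:4][O:9][CH:5]=[C:8]1C(F)(F)F`. On both paths C3-S4 drops to a single bond.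

The forecaster reasoned that C3 would be the nucleophilic end of the three-atom unit. It reasoned that the negative charge on O9 would spread through S4 onto C3. The two alkyl groups on C3 were expected to push further electron density there. The forecaster argued that C5 would be the alkyne carbon that accepts a nucleophile. The acceptor orbital was expected to sit mainly on that terminal carbon. The forecaster thought that C8 would be shielded by the inductive pull and by the trifluoromethyl group itself. Pairing C3 with C5 should therefore give the better orbital match. The forecaster thought that C3 would already be heavily loaded with its two groups. It reasoned that bonding C3 to C8 would drag the trifluoromethyl group into that region at an extra cost. It reasoned that bonding C3 to C5 would put the group beside the small oxygen end. The forecaster judged that the electronic and the spatial preference would pull the same way. The forecaster expected that the substituted carbon at oxygen path would have the lower barrier and that a clear gap would separate the two.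

Unless something else is named, an energy here is an electronic energy at ωB97M-V/def2-TZVP on geometries from B3LYP-D3(BJ)/def2-SVP in the gas phase, and a barrier is counted from the separated molecules. On the two barriers, the blind forecast that the substituted carbon at oxygen path would have the lower barrier does not hold: the barrier in electronic energy above the separated molecules at ωB97M-V/def2-TZVP//B3LYP-D3(BJ)/def2-SVP in the gas phase on the substituted carbon at oxygen path, 22.2 kcal/mol, is higher than that on the substituted carbon at carbon path, 19.5 kcal/mol. The blind forecast of 3.0 kcal/mol for the gap by which the substituted carbon at oxygen path would lie below the other, both barriers taken in electronic energy above the separated molecules at ωB97M-V/def2-TZVP//B3LYP-D3(BJ)/def2-SVP in the gas phase, came out 5.7 kcal/mol too large. The substituted carbon at carbon path is favoured over the substituted carbon at oxygen path, of the paths computed. In the calculation, the barrier in electronic energy above the separated molecules at ωB97M-V/def2-TZVP//B3LYP-D3(BJ)/def2-SVP in the gas phase of the substituted carbon at oxygen path lies 2.7 kcal/mol above that of the substituted carbon at carbon path.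

Now to the saddle points themselves, where on each path the reacting atoms form a ring of five atoms. For how far each bond has come, by bond order is meant the Wiberg bond order in the IAO basis, by charge the IAO charge, at B3LYP-D3(BJ)/def2-SVP. The transition state is early in both paths. C3-C5 has made 32% of its change in bond order at the transition state of the substituted carbon at oxygen path, and O9-C8 has made 27% of its change in bond order. Over on the other path, C3-C8 has made 25% of its change in bond order at the transition state of the substituted carbon at carbon path, and O9-C5 has made 33% of its change in bond order.

What about the charges on the atoms that meet? The two paths are about the same in the charge on C3 and the charge on O9, all at the transition state. That leaves the alkyne carbons. C3 meets C5 on the substituted carbon at oxygen path and C8 on the other. The optimised structures show -0.22 e on C5 at the transition state of the substituted carbon at oxygen path and -0.02 e on C8. Across the fork, the two alkyne carbons carry -0.20 e on C8 at the transition state of the substituted carbon at carbon path and -0.06 e on C5.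

The two ring products differ as well: the reaction energy in electronic energy between the separate, relaxed molecules of the two sides at ωB97M-V/def2-TZVP//B3LYP-D3(BJ)/def2-SVP in the gas phase on the substituted carbon at carbon path, -56.1 kcal/mol, is lower than that on the substituted carbon at oxygen path, -52.9 kcal/mol. Set beside the barriers already given, the barrier in electronic energy above the separated molecules at B3LYP-D3(BJ)/def2-SVP in the gas phase on the substituted carbon at oxygen path, 12.6 kcal/mol, is higher than that on the substituted carbon at carbon path, 8.3 kcal/mol.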